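Notes to self on a four-centre fragmentation, forecast against calculation. What the forecaster could see: the structures, the list of changing bonds, the method and the medium. What it could not see: any number from the calculation. The reaction is `C=[C:7](C)[CH:4](C)[NH:1][CH:3]=O>>[H]/[N:1]=[CH:4]/C.C=[C:7](C)[CH:3]=O`. The reactant `C=[C:7](C)[CH:4](C)[NH:1][CH:3]=O` has the formyl carbon C3 on N1, N1 on C4, and C4 on the alkene carbon C7. The products are the imine `[H]/[N:1]=[CH:4]/C` and the aldehyde `C=[C:7](C)[CH:3]=O`. Between the two drawings C7-C3 forms, C7-C4 breaks and C3-N1 breaks, and C4-N1 rises to a double bond. The reacting atoms C7, C4, N1 and C3 make a ring of four atoms at the transition state.

The reasoning on the barrier came in two parts. The forecaster reasoned that a four-membered ring at the saddle point would give poor orbital overlap, and that the barrier should therefore lie above that of six-centre pericyclic steps. It also expected some relief from the nitrogen lone pair, which should feed the developing double bond to C4, while the carbonyl group at C3 should take up electron density as its bond to nitrogen stretches. The forecaster thought the methyl groups on C4 and C7 would help a bit with developing partial charges. On position, the forecaster argued that two sigma bonds are traded for one sigma and one pi bond, and that the energy change should then be roughly balanced. A central transition state was what it expected on those grounds. For the lengths, the forecaster pictured both breaking bonds as clearly stretched. It expected C7-C4 to be the weaker bond and to sit further from the heteroatom, and that it should be stretched more than C3-N1.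

The energies are electronic energies at B3LYP-D3/TZVP in the gas phase, each side as the set optimised it, each molecule on its own: the energies and the saddle point come from the RGD1 data set, which assigned the saddle point to this reaction with a trained classifier and reports no path followed from it at a DFT level. Ours are the bond orders (Wiberg, IAO basis) and the IAO charges, at B3LYP-D3(BJ)/def2-SVP on the set's geometries.

Geometry of the four-membered ring comes next in these notes. The optimised saddle point has C7-C4 at 1.98 Å at the transition state. On that carbon-carbon distance: the forecast of 2.15 Å for C7-C4 came out 0.17 Å too long. The amide bond appears as C3-N1 at 1.67 Å. The forecast of 1.95 Å for C3-N1 came out 0.28 Å too long. The new bond is worth writing beside the breaking carbon-carbon bond: C7-C3 at the transition state, 1.71 Å, is shorter than C7-C4, 1.98 Å.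

Bond orders tell how much of each bond is there. In the Wiberg numbers, the bond order of C3-N1 at the transition state, 0.65, is larger than that of C7-C4, 0.43. The ring's other two edges show C7-C3 with a bond order of 0.67 at the transition state and C4-N1 with a bond order of 1.16. As shares of the change between reactant and product: C7-C3 has made 65% of its change in bond order, C7-C4 has made 56% of its change in bond order, and C3-N1 has made 47% of its change in bond order. For the pair at the formyl carbon, C7-C3 is further along than C3-N1 at the transition state. Averaged, the three forming and breaking bonds have made 56% of their change in bond order on average at the transition state, and the calculation attaches a synchronicity of 0.92 at the transition state. Where the saddle point sits between the two sides: the blind forecast that the transition state would be central holds: the transition state is central.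

Now the energies. The products give a reaction energy that comes to 28.5 kcal/mol. At this level, with the products taken separately, that is further uphill than the roughly balanced energy change the forecaster expected. For the back reaction there is a reverse barrier above the separate products that comes to 64.9 kcal/mol. In the forward direction the saddle point means a barrier of 93.3 kcal/mol above the reactant. For my calibration file, the blind forecast of 60.0 kcal/mol for the barrier came out 33.3 kcal/mol too low.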